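`C/C=C\[NH:1][O:9][CH3:4]`

Two bonds carry this rearrangement: C4-N1 forms and C4-O9 breaks. The reactant `C/C=C\[NH:1][O:9][CH3:4]` holds a nitrogen atom, N1, that is bonded to a propenyl group, to one hydrogen atom and to the oxygen atom O9. O9 in turn bears the methyl carbon C4. In the product `C/C=C\[N@@H+:1]([O-:9])[CH3:4]` the methyl group stands on N1, which now has four bonded neighbours and a formal positive charge, while O9 keeps only its bond to N1 and has a formal negative charge. N1 and O9 are bonded to each other in both drawn structures, so the methyl group moves from one atom to its direct neighbour, and the whole reaction `C/C=C\[NH:1][O:9][CH3:4]>>C/C=C\[N@@H+:1]([O-:9])[CH3:4]` takes place within one molecule. The propenyl group is drawn the same on both sides.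

Three questions are open. How are the atoms C4, N1 and O9 placed at the two ends of the stretch in which the bonds change? Where in that stretch does the transition state lie? How high is the barrier?

Two conventions come in ahead of the numbers. For the bonds, by bond order is meant the Wiberg bond order in the IAO basis, by charge the IAO charge. For the energies, unless something else is named, an energy here is an electronic energy at B3LYP-D3(BJ)/def2-SVP in the gas phase, and a barrier is counted from the minimum at the reactant end of the path.

The walk along the path starts at the reactant end, and the thing to look at there is the methyl carbon between its old partner and its new one. In the calculation, 4% into the stretch of the path in which the bonds change, the electronic energy at B3LYP-D3(BJ)/def2-SVP in the gas phase stands at 37.9 kcal/mol above the minimum at the reactant end of the path; C4-N1 is 2.00 Å long (bond order 0.04), C4-O9 is 1.63 Å long (0.90).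

The next matter is how far along each of the two bonds reaches the midpoint of its own change. For the bond to oxygen, C4-O9 is half changed at 56% of the stretch of the path in which the bonds change. For the bond to nitrogen, C4-N1 is half changed at 64% of that stretch.

Then comes the place of the saddle point itself. On the computed path, the transition state lies at 67% of that stretch. As for its character, judged by how far the bond changes have come, the transition state is central. As for the form of the profile, the path runs in one stage.

The height of this saddle point is the quantity asked for in the third question. The path's own level of theory yields a barrier in electronic energy above the minimum at the reactant end of the path at B3LYP-D3(BJ)/def2-SVP in the gas phase that comes to 76.0 kcal/mol. A single-point energy on the same geometries gives a barrier in electronic energy above the minimum at the reactant end of the path at ωB97M-V/def2-TZVP//B3LYP-D3(BJ)/def2-SVP in the gas phase that comes to 74.9 kcal/mol.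

What remains is the product end of the stretch, where the same three atoms are to be looked at once again, with the methyl carbon now beside the nitrogen atom that holds it in the drawn product. Beyond the saddle point, 91% into the stretch of the path in which the bonds change, the electronic energy at B3LYP-D3(BJ)/def2-SVP in the gas phase stands at 68.6 kcal/mol above the minimum at the reactant end of the path; C4-N1 is 1.70 Å long (bond order 0.77), C4-O9 is 1.97 Å long (0.12).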